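A forecaster working blind could see the drawn structures of both partners and of the product, the bonds that change and what was asked; it could see no number from any calculation. The step is drawn as `[CH:5]#[N+:9][NH-:6].C[C:4]#[C:1]c1ccc(Cl)cc1>>C[c:4]1[nH:6][n:9][cH:5][c:1]1-c1ccc(Cl)cc1`. The step drawn here, read from left to right, is a 1,3-dipolar cycloaddition of a nitrile imine to an alkyne. Partner A is `[CH:5]#[N+:9][NH-:6]`, which bears C5, N6 and N9, and partner B is `C[C:4]#[C:1]c1ccc(Cl)cc1`, which bears C1 and C4.

In partner A the carbon C5 bears a hydrogen and is triple-bonded to the positively charged N9, which is joined to the negatively charged N6, and N6 bears a hydrogen. In partner B the triple bond joins C1, which carries the chlorophenyl ring, to C4, which carries the methyl group. Two new bonds must form, C5-C1 and N6-C4, and they close a ring of five atoms: C5, N9, N6, C4 and C1. N9 stands between C5 and N6 and takes part in neither new bond. In the product the ring bears the methyl group on C4, the chlorophenyl ring on C1, and hydrogens on N6 and C5.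

The forecaster reasoned that no bond would break in this step. It concluded that the step should be strongly exothermic and that the transition state should be early, with both new bonds still long. The forecaster pictured C5 as the softer, more nucleophilic end of partner A, with the larger coefficient in the filled frontier orbital. It judged N6 to be the harder and more electronegative end. It mistook C1 for the better acceptor site, reasoning that the chlorophenyl ring could delocalize developing charge and the chlorine could add a mild pull, though those effects point to the far carbon, C4. It took the methyl-bearing C4 to be slightly richer in electrons, probably wrongly, since the methyl group pushes the triple bond's electrons toward C1. The forecaster concluded that C5-C1 should be the shorter of the two new contacts at the transition state.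

For the barrier, the forecaster judged partner A to be reactive and partner B to be only moderately activated. Both substituents on the triple bond would have to bend back at a cost in distortion. The methyl group on C4 would add a further price. Drawing the two partners into a tight cyclic geometry should cost entropy as well. The forecaster inferred its free-energy barrier from all of these, counted from the complex of the two partners.

The calculation locates a saddle point with a single imaginary frequency of 390i cm-1. The reacting atoms there form a ring of five atoms. Along the path the bonds change in one stage. C5-C1 makes up 66% of the stretching of the two forming bonds in the imaginary mode, and N6-C4 makes up 34% of the stretching of the two forming bonds in the imaginary mode.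

The geometry of this point comes next, starting from the aryl-bearing carbon. The optimised structure has a C5-C1 distance of 2.31 Å at the transition state, and the forecast of 2.20 Å for C5-C1 turned out 0.11 Å too short, which counts as a hit. At the nitrogen end of partner A stands an N6-C4 distance of 2.42 Å; the forecast of 2.45 Å for N6-C4 turned out 0.03 Å too long, which counts as a hit. The product end of the path closes the ring, with a C5-C1 distance of 1.43 Å at the product end of the path and an N6-C4 distance of 1.36 Å.

The electronic description of the saddle point needs its conventions: the charges are IAO charges and the bond orders are of Wiberg's kind, in the IAO basis, at B3LYP-D3(BJ)/def2-SVP. The two forming bonds carry a bond order of 0.23 for C5-C1 at the transition state and a bond order of 0.19 for N6-C4. The bonds already present in the partners stand at a bond order of 1.49 for N9-N6, a bond order of 2.13 for C5-N9 and a bond order of 2.50 for C1-C4. C5-C1 has made 18% of its change in bond order, and N6-C4 has made 15% of its change in bond order. C5-C1 and N6-C4 are about equally far along at the transition state. On average the two forming bonds stand at 16% of their change in bond order at the transition state, and the blind forecast that the transition state would be early holds: this is an early transition state.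

The frontier levels of the partners open the question of charge flow, with the HOMO of partner A at -6.5 eV at B3LYP-D3(BJ)/def2-SVP and the LUMO of partner A at -0.7 eV at B3LYP-D3(BJ)/def2-SVP. Partner B brings the HOMO of partner B at -6.2 eV at B3LYP-D3(BJ)/def2-SVP and the LUMO of partner B at -1.1 eV at B3LYP-D3(BJ)/def2-SVP. The gap from the HOMO of partner A to the LUMO of partner B at B3LYP-D3(BJ)/def2-SVP, 5.4 eV, and the gap from the HOMO of partner B to the LUMO of partner A at B3LYP-D3(BJ)/def2-SVP, 5.6 eV, are about the same. Partner A has given up 0.03 e of charge at the transition state, and partner B has taken up 0.03 e of charge at the transition state. Atom by atom, the carbon end of partner A shows -0.20 e on C5 at the reactant end of the path, then -0.14 e on C5 at the transition state. The nitrogen end shows -0.42 e on N6 at the reactant end of the path, then -0.37 e on N6 at the transition state.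

That leaves the energies. For these, unless something else is named, barriers are counted from the complex of the two partners and given in free energy (harmonic, 1 atm), in the gas phase, at ωB97M-V/def2-TZVP//B3LYP-D3(BJ)/def2-SVP. Closing the ring comes with a -94.0 kcal/mol reaction energy between the minima at the two ends of the path, in free energy (harmonic, 1 atm) at ωB97M-V/def2-TZVP//B3LYP-D3(BJ)/def2-SVP in the gas phase. Going from the gas phase to the SMD (solvation model based on density) continuum model of toluene at B3LYP-D3(BJ)/def2-SVP, in electronic energy, raises the barrier, counted from the separated molecules, by 1.1 kcal/mol. Going from the gas phase to the SMD (solvation model based on density) continuum model of acetonitrile at B3LYP-D3(BJ)/def2-SVP, in electronic energy, raises the barrier, counted from the separated molecules, by 2.0 kcal/mol. On the geometries optimised at B3LYP-D3(BJ)/def2-SVP, the saddle point's and those of the minima on both sides, the barrier in free energy (harmonic, 1 atm) above the complex of the two partners in the gas phase comes to 17.8 kcal/mol at B3LYP-D3(BJ)/def2-SVP, 17.9 kcal/mol at B3LYP/6-31G(d), 18.9 kcal/mol at M06-2X/6-311+G(d,p), 17.3 kcal/mol at PBE0-D3(BJ)/def2-TZVP and 18.5 kcal/mol at ωB97M-V/def2-TZVP. The blind forecast of 20.0 kcal/mol for the barrier in free energy (harmonic, 1 atm) above the complex of the two partners at ωB97M-V/def2-TZVP//B3LYP-D3(BJ)/def2-SVP in the gas phase turned out 1.5 kcal/mol too high, which counts as a hit.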